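In `[H]/N=[CH:3]\[CH2:5]/[C:8](C)=[N:7]/[H]>>[H]/N=[CH:3]\[NH:7][C:8](C)=[CH2:5]`, N7-C3 forms and C3-C5 breaks.

What is called its class here: steps of two public data sets, computed anew, whose bonds form, break and change in order between the same elements and in the same pattern as this one's.

What is the reactant? It is a neutral open chain with an imine group at each end and a methylene group between them. It holds no ring, and no atom in it carries a formal charge.

What sits at the reacting atoms? C3 is the carbon of one imine group: it bears one hydrogen, a double bond to the unlabelled nitrogen, and a single bond to C5. That unlabelled nitrogen bears one hydrogen of its own. C5 is the methylene carbon, with two hydrogens, and it is bonded to C3 and C8. C8 is the carbon of the other imine group: it bears a methyl group and a double bond to N7. N7 bears one hydrogen.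

What travels in this step? C3 passes from C5 to N7 and takes its hydrogen and its imine nitrogen with it. Every hydrogen stays on the atom that holds it in the reactant.

What becomes of the two bonds in between? C8-C5 rises to a double bond. N7-C8 drops to a single bond.

What shape do the reacting atoms take on the way? At the saddle point C3, C5, C8 and N7 form a ring of four atoms.

What is new in the product? N7 now stands as an amine-type nitrogen between C3 and C8 and bears one hydrogen, and C5 is a terminal methylene end on C8.

Gas phase, electronic energies, barriers from the minimum at the reactant end of the path; the geometries come from B3LYP-D3(BJ)/def2-SVP.

At B3LYP/def2-SVP this step's barrier is 57.6 kcal/mol, at B3LYP-D3(BJ)/def2-SVP 57.8 kcal/mol: a move by +0.2 kcal/mol. In its class, 282 steps computed alike, the same change comes to -0.1 kcal/mol in the median and to between -0.8 kcal/mol and +0.5 kcal/mol in eight of ten: this step lies inside that span. A small median move, -0.1 kcal/mol: what counts on a next step of this class computed alike is the allowance, 0.7 kcal/mol around the barrier at B3LYP/def2-SVP with the median added: it held in eight of ten or more of these steps. This step's own sum, 57.5 kcal/mol, misses its barrier at B3LYP-D3(BJ)/def2-SVP by 0.3 kcal/mol: within the allowance; taken as it is, the barrier at B3LYP/def2-SVP misses that at B3LYP-D3(BJ)/def2-SVP by 0.2 kcal/mol; this step is itself among the 282 steps counted.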